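What is actually on the page? The drawing comes first: `Fc1c(F)c(F)c([C:9]([S:1][CH2:5][CH:6]=[CH2:3])=[CH2:4])c(F)c1F>>Fc1c(F)c(F)c([C:9](=[S:1])[CH2:4][CH2:3][CH:6]=[CH2:5])c(F)c1F`. C9 carries the pentafluorophenyl ring, the sulfur S1 and the methylene end C4. S1 also holds the allyl group through C5, and the other end of that group is C3. What has to change? C4-C3 forms and S1-C5 breaks. C9-S1 rises to a double bond and C4-C9 drops to a single bond, while C5-C6 rises to a double bond and C6-C3 drops to a single bond. The step drawn here, read from left to right, is a Claisen-type [3,3]-sigmatropic rearrangement of an allyl vinyl or allyl aryl ether, sulfide or amine. The reacting atoms make a ring of six atoms at the transition state, and its shape is a boat.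

How high should that climb be? The forecaster reasoned that the weaker bond of sulfur to the allyl carbon would ease the breaking of S1-C5 relative to the oxygen analogue. It also thought that the long carbon-sulfur bonds would leave the ring less well organised. The boat was expected to cost extra over a chair through eclipsing along the forming bond. The forecaster judged that the pentafluorophenyl group would help slightly by stabilising negative character on the sulfur fragment.

And the balance of the step? The forecaster argued that the weak carbon-sulfur double bond would give away much of the driving force of the oxygen case. Conjugation with the fluorinated ring should help the product somewhat, and a new carbon-carbon single bond in place of a carbon-sulfur one should keep the step downhill.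

Each of those claims needs a number with its terms stated. The setting, unless another is named: electronic energy, ωB97M-V/def2-TZVP//B3LYP-D3(BJ)/def2-SVP, the gas phase, with a barrier measured from the reactant at its lowest located minimum. The climb to the saddle point comes to a 32.2 kcal/mol barrier at ωB97M-V/def2-TZVP//B3LYP-D3(BJ)/def2-SVP in the gas phase, in electronic energy, above the reactant at its lowest located minimum. The blind forecast of 31.0 kcal/mol for the barrier in electronic energy above the reactant at its lowest located minimum at ωB97M-V/def2-TZVP//B3LYP-D3(BJ)/def2-SVP in the gas phase was 1.2 kcal/mol too low, which counts as a hit.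

From where else can the count begin? The path itself offers a 30.4 kcal/mol barrier at ωB97M-V/def2-TZVP//B3LYP-D3(BJ)/def2-SVP in the gas phase, in electronic energy, above the minimum at the reactant end of the path.

What happens when the structures stay fixed and only the method changes? One set of structures, the saddle point and the minima on both sides as optimised at B3LYP-D3(BJ)/def2-SVP, gives a barrier in electronic energy above the reactant at its lowest located minimum in the gas phase of 24.1 kcal/mol at B3LYP-D3(BJ)/def2-SVP, 22.7 kcal/mol at B3LYP-D3(BJ)/6-31G(d), 27.1 kcal/mol at PBE0-D3(BJ)/def2-TZVP, 32.8 kcal/mol at ωB97X-D/def2-TZVP and 32.2 kcal/mol at ωB97M-V/def2-TZVP. And how far does each method sit from the level that made the geometries? With B3LYP-D3(BJ)/def2-SVP as the reference, B3LYP-D3(BJ)/6-31G(d)//B3LYP-D3(BJ)/def2-SVP gives a barrier, counted from the reactant at its lowest located minimum, that is 1.4 kcal/mol lower, in electronic energy in the gas phase. Next, with B3LYP-D3(BJ)/def2-SVP as the reference, PBE0-D3(BJ)/def2-TZVP//B3LYP-D3(BJ)/def2-SVP gives a barrier, counted from the reactant at its lowest located minimum, that is 3.0 kcal/mol higher, in electronic energy in the gas phase. Then, with B3LYP-D3(BJ)/def2-SVP as the reference, ωB97X-D/def2-TZVP//B3LYP-D3(BJ)/def2-SVP gives a barrier, counted from the reactant at its lowest located minimum, that is 8.7 kcal/mol higher, in electronic energy in the gas phase.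

Where does the step lead? The step shows a reaction energy of -1.7 kcal/mol at ωB97M-V/def2-TZVP//B3LYP-D3(BJ)/def2-SVP in the gas phase, in electronic energy, between the reactant and the product, each at its lowest located minimum. The blind forecast of -7.0 kcal/mol for the reaction energy in electronic energy between the reactant and the product, each at its lowest located minimum at ωB97M-V/def2-TZVP//B3LYP-D3(BJ)/def2-SVP in the gas phase was 5.3 kcal/mol too low. The path has a reaction energy of -2.7 kcal/mol at ωB97M-V/def2-TZVP//B3LYP-D3(BJ)/def2-SVP in the gas phase, in electronic energy, between the minima at the two ends of the path. The calculation also reaches a reaction energy of -5.3 kcal/mol at B3LYP-D3(BJ)/def2-SVP in the gas phase, in electronic energy, between the minima at the two ends of the path.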